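The pentafluorophenyl member: `[CH2:1]=[S+:5][O-:6].Fc1c(F)c(F)c([C:4]#[CH:2])c(F)c1F>>Fc1c(F)c(F)c([C:4]2=[CH:2][CH2:1][S:5][O:6]2)c(F)c1F`. The trifluoromethyl member: `[CH2:1]=[S+:5][O-:6].FC(F)(F)[C:4]#[CH:2]>>FC(F)(F)[C:4]1=[CH:2][CH2:1][S:5][O:6]1`. The two reactions shown share their class: either one, taken from left to right as drawn, is a 1,3-dipolar cycloaddition of a sulfine (a thiocarbonyl oxide) to an alkyne.

The single change between the two structures is the group on C4: a pentafluorophenyl ring in the pentafluorophenyl member, a trifluoromethyl group in the trifluoromethyl member. Two molecules stand on the left-hand side of each reaction. One is the sulfine, the same in both members, with a double bond C1-S5 between a methylene carbon and sulfur, a formal positive charge on S5, and a formal negative charge on O6, the oxygen bonded to S5. The other is a terminal alkyne with a triple bond C2-C4, where C2 carries a hydrogen and C4 carries the varied group. One neutral molecule stands on the right-hand side of each reaction: a ring of five atoms, running C4, C2, C1, S5, O6 and back to C4. Two bonds form: C1-C2 joins the methylene carbon to the hydrogen-bearing alkyne carbon, and O6-C4 joins the oxygen to the group-bearing carbon. C1-S5 drops to a single bond. C2-C4 is a double bond on the right-hand side. No bond breaks as drawn, and the formal charges on S5 and O6 are gone. On both sides, the varied group sits directly on C4, an atom whose bonds change: on an alkyne carbon at the left, on a ring carbon bonded to O6 at the right.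

Reactants and products keep their gas-phase structures, and the solvent model is applied to these in a single-point calculation; neither the kind of energy nor the level changes: each number is an electronic reaction energy at B3LYP-D3(BJ)/def2-SVP; either member's reaction energy is a difference between the separate, relaxed molecules of the two sides: right-hand side less left-hand side; lower means more negative or less positive, and a lower member is named only where the two differ by more than 1.0 kcal/mol. The reaction energies in the gas phase are -64.2 kcal/mol (the pentafluorophenyl member) and -69.7 kcal/mol (the trifluoromethyl member); the trifluoromethyl member's reaction energy is the lower of the two, by 5.5 kcal/mol. In a conductor-like polarizable continuum model of toluene, -61.9 kcal/mol is computed as the reaction energy of the pentafluorophenyl member, -67.5 kcal/mol as that of the trifluoromethyl member: the trifluoromethyl member is lower in reaction energy by 5.6 kcal/mol. The trifluoromethyl member's reaction energy less the pentafluorophenyl member's equals the energy of an exchange on paper, in which the trifluoromethyl member's reaction runs forwards and the pentafluorophenyl member's backwards. On going from the gas phase to the conductor-like model of toluene the reaction energy of the pentafluorophenyl member shifts by +2.3 kcal/mol, the one of the trifluoromethyl member by +2.2 kcal/mol; the difference was -5.5 kcal/mol and becomes -5.6 kcal/mol: a change of 0.1 kcal/mol. Within the class (566 counted pairs from 461 reactions), by size, reaction energies shift by 2.5 kcal/mol in the median and differences change by 0.3 kcal/mol; eight in ten differences change by no more than 0.5 kcal/mol; for the 435 pairs that can be ranked in the gas phase, the ranking in the conductor-like model of toluene is the same in 422, reversed in none and too close to call in 13; that count includes this pair. On a further pair from this class, estimate the difference in the conductor-like model of toluene by the one in the gas phase; eight times out of ten the two lie within 0.5 kcal/mol; of the 435 ranked pairs the ranking survives in 422; the 0.3 kcal/mol of a difference compares with 2.5 kcal/mol for a reaction energy on its own: at least double; the 0.5 kcal/mol reflects how the differences scatter, not how accurate the continuum model is. For this pair the rule is off by 0.1 kcal/mol, a miss within the 0.5 kcal/mol that covers eight pairs in ten; the ranking is the same both times: the trifluoromethyl member lies lower in the gas phase and in the conductor-like model of toluene.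

How often such an estimate holds was counted on some computed cases of the class; for further cases it may hold less often.

The def2-SVP basis is too small for the bonds of oxidised sulfur. The gas-phase reaction energies are better taken from ωB97M-V/def2-TZVP, which on the same geometries gives -51.4 kcal/mol for the pentafluorophenyl member and -56.5 kcal/mol for the trifluoromethyl member.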